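What can be read off the drawing before any number is asked for? The reactant `Oc1n[c:4]([NH2:7])[cH:8][nH]1` is a five-membered ring with two ring nitrogens. C4 carries an exocyclic amino group, whose nitrogen is N7, and H7 is one of the hydrogens on N7. C8 is the ring carbon bonded to C4; it bears one hydrogen of its own and has a ring nitrogen with a hydrogen as its other neighbour. A hydroxy group sits on the ring carbon between the two ring nitrogens. In the product `O[C+]1[N-][C+:4]([NH-:7])[CH2:8]N1` the former H7 is found on C8. Two bonds must therefore change: N7-H7 breaks and C8-H7 forms. With C4 between N7 and C8, the reacting atoms make a ring of four.

What would one say without a computer? The forecaster reasoned that placing a hydrogen on C8 would cost the ring its special stabilisation. It reasoned further that a hydrogen shift within four atoms could not put H7 in line between N7 and C8, so the barrier was expected to be very high. The forecaster pictured H7 roughly equidistant from both atoms at the transition state. It argued that the stretched bond to nitrogen would have given up a greater share of its bond order than the bond to carbon would have won.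

The saddle point and the energies at B97-D3/def2-mSVP are those of the data set of Grambow, Pattanaik and Green: enthalpies in the gas phase, each side as the set optimised it. The set checked that the motion of the imaginary mode fits the bonds that change and reports no path followed down from the saddle point. Bond orders (Wiberg, IAO basis) and IAO charges are ours, at B3LYP-D3(BJ)/def2-SVP on the set's geometries, as is any energy named at that level.

Where is H7 at the saddle point? The calculation gives C8-H7 at 1.51 Å and N7-H7 at 1.36 Å at the transition state. On the forming bond: the forecast of 1.40 Å for C8-H7 came out 0.11 Å too short, which counts as a hit. On the breaking bond: the forecast of 1.34 Å for N7-H7 came out 0.02 Å too short, which counts as a hit. Is the mode really a hydrogen motion? The calculation gives a single imaginary frequency of 1863i cm-1.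

How far has each bond come? In bond order, C8-H7 has made 43% of its change in bond order at the transition state, and N7-H7 has made 51% of its change in bond order. On the two changing bonds: the blind forecast that N7-H7 would be further along than C8-H7 at the transition state has the numbers leaning in its favour: they put N7-H7 ahead, though not by enough on every measure for a firm call. On the position of the transition state between the two sides: the saddle point is central.

Does H7 carry charge with it? The calculation gives a charge of 0.25 e on H7 in the reactant and a charge of 0.24 e on H7 at the transition state.

How high is the climb? The calculation gives a barrier of 60.5 kcal/mol above the reactant. On that height: the blind forecast of 68.0 kcal/mol for the barrier came out 7.5 kcal/mol too high. How do the two sides compare? The calculation gives a -2.2 kcal/mol reaction energy. For the way back the calculation gives a reverse barrier above the product that comes to 62.8 kcal/mol.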